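Let us put the drawing on the board: `c1c(ccc(F)c1F)C(O[C@@H]([C@](OCC(F)(F)F)([NH+:1]1CCCC1)[O-:3])[C@H](OC(=O)c1cc(c(cc1)F)F)C(O)=O)=O.c1[nH:4][c:9](ccc1)=[O:8]>>C(C(F)(F)F)O[C@@]([C@@H]([C@H](OC(c1ccc(c(F)c1)F)=O)C(=O)O)OC(c1ccc(c(c1)F)F)=O)([N:1]1CCCC1)[OH:3].c1ccc[n:4][c:9]1[OH:8]`. One carbon of the substrate carries four groups. O3 sits on it with a formal negative charge. N1, a ring nitrogen, sits on it with H1 and a formal positive charge. The other two groups are a trifluoroethoxy group and a neighbouring carbon that bears a difluorobenzoyloxy group. So the two formal charges of the substrate stand on atoms joined to the same carbon. Now look at the pyridone. N4 carries H4, and the neighbouring C9 carries O8 as a carbonyl oxygen.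

Which bonds have to change? Two bonds form, O3-H4 and H1-O8, and two break, N1-H1 and N4-H4. O8-C9 falls to a single bond. In the products, N1 and O3 carry no formal charge, and O8 carries the former H1 on the pyridine ring.

In kind, the step is a proton relay via 2-pyridone that turns a zwitterionic tetrahedral adduct into the neutral form.

What would we expect from the structures alone? The forecaster reasoned that the separated charges would make the alkoxide at O3 a very strong base. The forecaster expected the hydrogen on N1 to be quite acidic. The forecaster thought that neutralising these charges should release a great deal of energy. Both hydrogen transfers should stay close to linear. The forecaster expected a very low barrier. The forecaster judged the alkoxide to be the strongest driver. H4 should therefore sit nearer O3 than N4 in the transition state. N4-H4 should be clearly stretched, and O3-H4 should be nearly formed.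

Now to the calculation, beginning with the two bonds that must break. On the reactant side we read an N1-H1 distance of 1.05 Å at the path's start and an N4-H4 distance of 1.05 Å at the path's reactant end.

What do the four reacting bonds look like at the transition state? The optimised structure has lengths of 1.14 Å for O3-H4 and 1.44 Å for H1-O8 and 1.11 Å for N1-H1 and 1.35 Å for N4-H4 in the transition state. The guess of 1.12 Å for O3-H4 proved 0.02 Å too short. The guess of 1.40 Å for N4-H4 ended up 0.05 Å too long.

How far has each bond changed in that one picture? GFN2-xTB yielded the Wiberg bond orders. Around H4 we find O3-H4 with a bond order of 0.50 in the transition structure and N4-H4 with a bond order of 0.36. Around H1 we find N1-H1 with a bond order of 0.67 and H1-O8 with a bond order of 0.22. The ring carbon and its oxygen appear as O8-C9 with a bond order of 1.36.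

On the product side, the two new bonds to hydrogen appear as an O3-H4 distance of 1.00 Å at the path's product end and an H1-O8 distance of 1.01 Å in the path's last minimum.

Now we can ask how high the climb is. A neural network potential named OrbMol v2 supplied both energies and geometries. Gas-phase free energy (low modes after Grimme, 1 atm and 298 K) is meant, counted from the path's first minimum, unless noted; at the reactant end the molecules form a single complex. For this relay we get a 1.3 kcal/mol barrier. The blind forecast of 3.0 kcal/mol for the barrier proved 1.7 kcal/mol too high. The path was traced from a single starting conformer.

And where does the step come out? We read a -0.4 kcal/mol reaction energy between the two end minima, where the products lie together as one complex. At this level, and counted from the reactant complex, the step releases less energy than the forecaster expected. The potential mimics ωB97M-V/def2-TZVPD. The energy of the saddle point was lowered by three tenths of a kcal/mol, a shift fitted to DFT on similar steps.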